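On the reacting atoms of `N[O:8][C@H:1](N)[CH2:5][OH:7]>>N[O:8][CH2:5][C@H:1](N)[OH:7]`, as drawn: C1 carries an amino group, one hydrogen and O8, and O8 carries a second amino group, so nitrogen sits straight on oxygen there; the neighbouring C5 is a methylene group carrying the hydroxyl oxygen O7. In this step, as in every member of its class, two carbon-oxygen bonds form and two carbon-oxygen bonds break; the members are steps that start from one molecule, all from two public data sets and recomputed here. For the class it counts which bonds change and which of them share an atom, nothing else in the molecule; no member has more than 9 non-hydrogen atoms. The reactant is an open chain with two carbons, C1 and C5. C1 is its stereocentre, drawn with nitrogen and oxygen on the same carbon. C5 has two hydrogens and one oxygen, and O7 has one hydrogen. The reacting atoms are C1, C5, O7 and O8, and the two oxygens trade carbons. On one side, C1-O8 breaks and C5-O8 forms. On the other, C5-O7 breaks and C1-O7 forms. At the saddle point these atoms form a ring of four atoms. The product is again an open chain and an isomer of the reactant. New in it are the bonds C5-O8 and C1-O7: C1 now bears the hydroxyl group next to its amino group, and C5 is a methylene group bearing O8 with its amino group. Electronic energies in the gas phase, barriers from the minimum at the reactant end of the path; both levels on geometries from B3LYP-D3(BJ)/def2-SVP. From M06-2X/def2-TZVP to ωB97M-V/def2-TZVP this step's barrier goes from 81.3 kcal/mol to 76.7 kcal/mol: by -4.6 kcal/mol. Eight of ten of the 127 steps of its class computed alike show a move between -6.3 kcal/mol and -3.8 kcal/mol, with a median of -5.4 kcal/mol: this step lies inside that span. Take the barrier at M06-2X/def2-TZVP of a next step computed alike and add the median of its class; the barrier at ωB97M-V/def2-TZVP should lie within 1.6 kcal/mol of that: the sum lay that near in eight of ten or more of the steps counted. Taken as it is, this step's barrier at M06-2X/def2-TZVP misses the one at ωB97M-V/def2-TZVP by 4.6 kcal/mol; with the median added the sum reads 75.9 kcal/mol and misses by 0.8 kcal/mol: within the allowance. The 127 steps counted include this step.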